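Groups on the reacting atoms, as drawn. The chloro member is `C/[CH:7]=[CH:1]/[CH:9]=[CH:3]/Cl.C[C:8]#[C:5]C#N>>C[C@@H:7]1[CH:1]=[CH:9][C@H:3](Cl)[C:5](C#N)=[C:8]1C` and the methoxy member is `CO/[CH:3]=[CH:9]/[CH:1]=[CH:7]/C.C[C:8]#[C:5]C#N>>CO[C@H:3]1[CH:9]=[CH:1][C@@H:7](C)[C:8](C)=[C:5]1C#N`. In both, the partner is the alkyne `C[C:8]#[C:5]C#N`, with a cyano group on C5 and a methyl group on C8. On the diene, C7 carries a methyl group in both members, while C3 carries the chlorine in `C/[CH:7]=[CH:1]/[CH:9]=[CH:3]/Cl` and the methoxy group in `C/[CH:7]=[CH:1]/[CH:9]=[CH:3]/OC`. That one group is the whole change, and it sits directly on an atom that gains a bond. Two bonds form, C7-C8 and C3-C5. C7-C1 drops to a single bond, C9-C3 drops to a single bond, C5-C8 drops from a triple to a double bond and C1-C9 rises to a double bond. The product ring has six atoms.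

From the structures alone, one would expect the cyano group to make the alkyne electron poor, so the diene should supply the high-lying occupied orbital. The forecaster reasoned that the oxygen lone pair would push density along the chain and raise that orbital. The forecaster judged the chloro group a much weaker donor that pulls density out inductively, and it thought the diene would end up slightly deactivated or near neutral. The forecaster expected the methoxy member to have the lower barrier, and it guessed a size for the gap.

Unless the sentence names something else, read every energy as electronic energy at ωB97M-V/def2-TZVP on geometries from B3LYP-D3(BJ)/def2-SVP in the gas phase and every barrier as measured from the separated molecules. The ordering of the pair: the blind forecast that the methoxy member would have the lower barrier holds: the barrier in electronic energy above the separated molecules at ωB97M-V/def2-TZVP//B3LYP-D3(BJ)/def2-SVP in the gas phase for the methoxy member, 21.9 kcal/mol, is lower than that for the chloro member, 25.2 kcal/mol. Put as a difference, the barrier in electronic energy above the separated molecules at ωB97M-V/def2-TZVP//B3LYP-D3(BJ)/def2-SVP in the gas phase of the chloro member lies 3.3 kcal/mol above that of the methoxy member. The blind forecast of 4.0 kcal/mol for the gap by which the methoxy member would lie below the other, both barriers taken in electronic energy above the separated molecules at ωB97M-V/def2-TZVP//B3LYP-D3(BJ)/def2-SVP in the gas phase, came out 0.7 kcal/mol too large, which counts as a hit.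

Now each transition state, one bond at a time. The changed group stands on C3. The next bond to ask about is C3-C5, the one that closes at that carbon. Side by side, C3-C5 at the transition state of the methoxy member, 2.49 Å, is longer than that bond at the transition state of the chloro member, 2.44 Å. Then the other new bond, C7-C8, at the end of the diene where both partners carry a methyl group. C7-C8 at the transition state of the methoxy member, 2.15 Å, is shorter than that bond at the transition state of the chloro member, 2.21 Å. Reading across a single structure, C3-C5 at the transition state of the methoxy member, 2.49 Å, is longer than C7-C8, 2.15 Å. Turning to the chloro member, C3-C5 at the transition state of the chloro member, 2.44 Å, is longer than C7-C8, 2.21 Å.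

For progress along these bonds, by bond order is meant the Wiberg bond order in the IAO basis, at B3LYP-D3(BJ)/def2-SVP. Counted that way, the two members are about the same in the share of its change in bond order that C7-C8 has made and the share of its change in bond order that C3-C5 has made, all at the transition state. Within one structure, at the transition state of the methoxy member, C7-C8 is further along than C3-C5. Placing the saddle points along the path, the transition state is early in both members.

Where the step ends, the reaction energy in electronic energy between the separate, relaxed molecules of the two sides at ωB97M-V/def2-TZVP//B3LYP-D3(BJ)/def2-SVP in the gas phase for the chloro member, -60.8 kcal/mol, is lower than that for the methoxy member, -57.3 kcal/mol. Back at the barriers for a last check, the barrier in electronic energy above the separated molecules at B3LYP-D3(BJ)/def2-SVP in the gas phase for the methoxy member, 15.4 kcal/mol, is lower than that for the chloro member, 18.9 kcal/mol.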